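Look at the drawing, `COC[C@H:5]1[CH:9]=[CH:3][CH2:6][C:1](=O)[O:8]1>>COC/[CH:5]=[CH:9]/[CH:3]=[CH2:6].O=[C:1]=[O:8]`, and ask what sits at the reacting atoms. C5 carries a methoxymethyl group and a hydrogen, and it is bonded to the ring oxygen O8 and to the alkene carbon C9. C1 is a carbonyl carbon bonded to O8, and its other ring neighbour, C6, is a methylene group. The step drawn here, read from left to right, is a retro-hetero-Diels-Alder loss of carbon dioxide from a 3,6-dihydro-2-pyranone to a diene. Which bonds break? You break C6-C1 and C5-O8, two single bonds of the six-membered ring. What does C1 take with it? It departs with O8 and its carbonyl oxygen as carbon dioxide, `O=[C:1]=[O:8]`, where O8-C1 rises to a double bond. And the four ring carbons that remain? C3-C9 drops to a single bond, while C9-C5 and C6-C3 each rise to a double bond. That gives the diene `[CH2:6]=[CH:3]/[CH:9]=[CH:5]/COC`, with the methoxymethyl group on C5, a methylene end at C6, and the C9-C5 double bond drawn trans. C5 is a stereocentre in the reactant and an alkene carbon in the diene.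

Barriers are told in electronic energy, at B3LYP-D3(BJ)/def2-SVP; the structures are the gas-phase ones throughout, and a solvent model is laid on them in single-point calculations; the zero of every barrier is the reactant at its lowest located minimum. This step's barrier is 36.1 kcal/mol in the gas phase and 33.9 kcal/mol in a conductor-like polarizable continuum model of acetonitrile; the shift with the change of medium is -2.2 kcal/mol. Among the steps counted for the class, 493 in all, this change of medium moves the barrier by -2.4 kcal/mol in the median; -4.2 kcal/mol to -0.8 kcal/mol covers eight of ten steps; this step, itself counted, lies within that span. With a further step of the class in view, take 2.4 kcal/mol off its barrier in the gas phase to estimate the one in the conductor-like model of acetonitrile, the margin being 1.8 kcal/mol, the span's greatest distance from the median; the margin tells how well the one medium's barrier can stand in for the other's, nothing on the continuum model's accuracy; more than half of the median shift is margin here (1.8 kcal/mol of 2.4 kcal/mol): the direction carries to a further step, the size much less so. This step's barrier by the rule is 36.1 kcal/mol less 2.4 kcal/mol, which is 33.7 kcal/mol, while the conductor-like model of acetonitrile gives 33.9 kcal/mol, and that leaves 0.2 kcal/mol, inside the margin; without the 2.4 kcal/mol of the rule the gap is 2.2 kcal/mol.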